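`Cl[C:2](=[CH2:3])[CH:4]=[O:6].C1C[CH:5]=[CH:9]1>>Cl[C:2]1=[CH:4][O:6][C@@H:5]2CC[C@@H:9]2[CH2:3]1`

`F[C:2](=[CH2:3])[CH:4]=[O:6].C1C[CH:5]=[CH:9]1>>F[C:2]1=[CH:4][O:6][C@@H:5]2CC[C@@H:9]2[CH2:3]1`

The two reactions drawn here belong to one class: read from left to right, each is a hetero-Diels-Alder reaction of a heterodiene with an alkene.

The single change between the two structures is the halogen on C2: the chloro member has chlorine there, the fluoro member fluorine. The rest is identical. Each heterodiene is a small unsaturated aldehyde: a methylene end C3 double-bonded to C2, C2 joined to the aldehyde carbon C4, and C4 double-bonded to O6. The alkene in both is cyclobutene, with its ring double bond between C5 and C9. In both reactions two bonds form, C3-C9 and O6-C5, and no bond breaks outright: C3-C2, C4-O6 and C9-C5 each drop to a single bond, and C2-C4 rises to a double bond. The halogen's carbon, C2, takes no new partner; it sits next to C3, which gains one, and stays bonded to C4. Each product has a six-membered ring of C2, C3, C9, C5, O6 and C4, fused to the four-membered ring through C9-C5, with the halogen still on C2.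

The numbers compared are electronic energies in the gas phase; the geometries come from B3LYP-D3(BJ)/def2-SVP for both levels; gaps of 1.0 kcal/mol or less are left uncalled; either member's barrier starts from the separated molecules.

For the chloro member the barrier at M06-2X/def2-TZVP is 19.0 kcal/mol, for the fluoro member it is 21.9 kcal/mol; the gap is 2.9 kcal/mol, and the lower barrier is the chloro member's.

At ωB97M-V/def2-TZVP, the chloro member has a barrier of 19.5 kcal/mol and the fluoro member one of 22.4 kcal/mol: the chloro member has the lower one, by 2.9 kcal/mol.

The chloro member's barrier moves by +0.5 kcal/mol from M06-2X/def2-TZVP to ωB97M-V/def2-TZVP, the fluoro member's by +0.5 kcal/mol: taken as the fluoro member's barrier less the chloro member's, the gap is +2.9 kcal/mol before the change and after, no move to the tenth.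

Over 112 counted pairs, made of 141 reactions of this class, the median size of a barrier's move is 0.4 kcal/mol, that of a gap's move 0.3 kcal/mol; 0.4 kcal/mol or less holds for eight of ten gaps; where the gap is called at M06-2X/def2-TZVP, in 69 pairs, the order holds at ωB97M-V/def2-TZVP in 66, turns in none and is too close to call in 3; this pair is one of those counted.

If a further pair of this class is in question, the gap at ωB97M-V/def2-TZVP is usually found within 0.4 kcal/mol of the gap at M06-2X/def2-TZVP; against a gap's 0.3 kcal/mol, a barrier's own median move is 0.4 kcal/mol: more, but not twice as much; the 0.4 kcal/mol comes from the spread of the gaps' moves and holds nothing of the error of either level.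

This pair's gap moves by 0.0 kcal/mol, within the 0.4 kcal/mol that eight of ten keep; and the order stands: the lower barrier is the chloro member's at M06-2X/def2-TZVP and at ωB97M-V/def2-TZVP.

How often such an estimate holds was counted on some computed cases of the class; for further cases it may hold less often.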